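How does the step `C[Si](C)(C)[C:4]1=[CH:1][C:7](=O)[CH2:5]1>>C[Si](C)(C)[C:4]([CH:1]=[C:7]=O)=[CH2:5]` run along its path, and how high is its barrier?

The trimethylsilyl group sits on C4, and C4 carries a double bond to C1, which bears one hydrogen. Next to C4 stands C5, a methylene group. C5 is joined to C7, the carbonyl carbon, and C7 is also bonded to C1. The drawn reactant holds a four-membered ring, and its only substituents are the silyl group and the carbonyl oxygen.

One bond breaks, C7-C5. As drawn, C7-C1 rises to a double bond and C4-C5 rises to a double bond, while C1-C4 drops to a single bond. The carbonyl carbon C7 ends up with two double bonds, one to oxygen and one to C1. The step drawn here, read from left to right, is an electrocyclic ring opening of a cyclobutenone to a vinylketene.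

From these structures the forecaster reasoned that the bonds would shift in one sweep over a single saddle. It concluded that the path would run in one stage with no intermediate. The forecaster argued that the trimethylsilyl group on C4 would do little to the barrier, since C4 would keep a double bond and only change its partner. The forecaster reasoned that no heteroatom at C5 would ease the breaking of C7-C5. It expected an unassisted barrier. The forecaster judged that the transition state would sit in the middle of the path, near neither end.

Energies along the path need a convention: unless something else is named, an energy here is an electronic energy at B3LYP-D3(BJ)/def2-SVP in the gas phase, and a barrier is counted from the minimum at the reactant end of the path. For the bonds, the charges are IAO charges and the bond orders are of Wiberg's kind, in the IAO basis.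

The bond to watch is C7-C5: 1% into the stretch of the path in which the bonds change, the electronic energy at B3LYP-D3(BJ)/def2-SVP in the gas phase stands at 7.1 kcal/mol above the minimum at the reactant end of the path; C7-C5 is 1.66 Å long (bond order 0.88).

Where does the transition state lie? The transition state lies at 55% of the stretch of the path in which the bonds change. The blind forecast that the transition state would be central holds: judged by how far the bond change has come at the transition state, 55% (under 40% early, over 60% late), the transition state is central; the per cent of the stretch says where it lies on the way, which is another measure.

How high is the saddle? The calculation finds a barrier in electronic energy above the minimum at the reactant end of the path at ωB97M-V/def2-TZVP//B3LYP-D3(BJ)/def2-SVP in the gas phase that comes to 29.0 kcal/mol. The path itself has a barrier in electronic energy above the minimum at the reactant end of the path at B3LYP-D3(BJ)/def2-SVP in the gas phase that comes to 26.1 kcal/mol. The blind forecast of 30.0 kcal/mol for the barrier in electronic energy above the minimum at the reactant end of the path at B3LYP-D3(BJ)/def2-SVP in the gas phase was 3.9 kcal/mol too high.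

As for the course of the path, the blind forecast that the path would run in one stage holds: along the path the bonds change in one stage.

Back at C7-C5, 73% into the stretch of the path in which the bonds change, the electronic energy at B3LYP-D3(BJ)/def2-SVP in the gas phase stands at 22.3 kcal/mol above the minimum at the reactant end of the path; C7-C5 is 2.25 Å long (bond order 0.25). At 73% of that stretch the path is not yet at its end: the energy there lies 24.2 kcal/mol above the minimum at the product end of the path. The whole step has a -1.9 kcal/mol reaction energy in electronic energy between the minima at the two ends of the path at B3LYP-D3(BJ)/def2-SVP in the gas phase.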